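Student: What does an acetoxy group on the end of the diene do to this cycloaddition with an aldehyde?

Tutor: Start with what the drawing shows. The hydrogen member is `[CH2:3]=[CH:7][CH:9]=[CH2:2].c1cc(C[CH:5]=[O:1])co1>>c1cc(C[C@@H:5]2[CH2:3][CH:7]=[CH:9][CH2:2][O:1]2)co1`. The diene `[CH2:3]=[CH:7][CH:9]=[CH2:2]` has only hydrogens on its end carbons C2 and C3. The aldehyde `[O:1]=[CH:5]Cc1ccoc1` brings the carbonyl atoms C5 and O1, and C5 carries a methylene group with the furan ring on it. Two bonds form, C3-C5 and C2-O1, and a six-membered ring with one oxygen closes in `[CH:9]1=[CH:7][CH2:3][C@@H:5](Cc2ccoc2)[O:1][CH2:2]1`. Along the way C5-O1, C3-C7 and C9-C2 drop to single bonds, and C7-C9 rises to a double bond.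

In the acetoxy member the aldehyde stays the same and the diene is `[CH2:3]=[CH:7]/[CH:9]=[CH:2]/OC(C)=O`. The acetoxy group replaces a hydrogen on C2, and its oxygen is joined directly to that carbon. C2 is itself an atom that gains a bond.

The forecaster reasoned that an oxygen on C2 should make the remote diene end C3 the most nucleophilic. That carbon would attack the electrophilic carbonyl carbon C5 while C2 closed onto O1. The forecaster judged that the ester carbonyl would weaken the donation from that oxygen, so the effect should be moderate. The forecaster concluded that the acetoxy member would have the lower barrier by a moderate gap.

What follows is electronic energy at ωB97M-V/def2-TZVP on geometries from B3LYP-D3(BJ)/def2-SVP in the gas phase, with each barrier counted from the separated molecules, wherever nothing else is named. The blind forecast that the acetoxy member would have the lower barrier holds: the barrier in electronic energy above the separated molecules at ωB97M-V/def2-TZVP//B3LYP-D3(BJ)/def2-SVP in the gas phase for the hydrogen member, 25.4 kcal/mol, is higher than that for the acetoxy member, 19.5 kcal/mol. As to the size of the gap, the blind forecast of 3.0 kcal/mol for the gap by which the acetoxy member would lie below the other, both barriers taken in electronic energy above the separated molecules at ωB97M-V/def2-TZVP//B3LYP-D3(BJ)/def2-SVP in the gas phase, came out 2.9 kcal/mol too small. Set side by side, the barrier in electronic energy above the separated molecules at ωB97M-V/def2-TZVP//B3LYP-D3(BJ)/def2-SVP in the gas phase of the acetoxy member lies 5.9 kcal/mol below that of the hydrogen member.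

Now the transition states. The acetoxy group stands on C2. The bond to ask about is C2-O1. The optimised structures have a C2-O1 distance of 2.05 Å at the transition state of the hydrogen member and a C2-O1 distance of 2.08 Å at the transition state of the acetoxy member. For the progress of a bond, bond orders are Wiberg bond orders in the IAO basis, at B3LYP-D3(BJ)/def2-SVP. On that measure, the share of its change in bond order that C2-O1 has made at the transition state of the acetoxy member, 29%, is smaller than that at the transition state of the hydrogen member, 36%.

The other new bond is C3-C5. The two members are about the same in the C3-C5 distance and the share of its change in bond order that C3-C5 has made, all at the transition state. Within the one member, at the transition state of the acetoxy member, C3-C5 is further along than C2-O1.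

Where the step ends, the reaction energy in electronic energy between the separate, relaxed molecules of the two sides at ωB97M-V/def2-TZVP//B3LYP-D3(BJ)/def2-SVP in the gas phase for the acetoxy member, -35.6 kcal/mol, is lower than that for the hydrogen member, -27.7 kcal/mol. For the barriers at the level of the geometries, the barrier in electronic energy above the separated molecules at B3LYP-D3(BJ)/def2-SVP in the gas phase for the acetoxy member, 14.0 kcal/mol, is lower than that for the hydrogen member, 20.1 kcal/mol.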